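In `[N:2]#[C:9][O:4][CH2:6]/[CH:8]=[CH:3]/Oc1ccccc1` the reacting chain runs from a phenoxy-bearing alkene carbon, C3, through C8 to the methylene carbon C6, which carries the cyanate oxygen O4; the cyano carbon C9 and the nitrogen N2 complete the chain. In the product `[CH2:6]=[CH:8][C@@H:3]([N:2]=[C:9]=[O:4])Oc1ccccc1` the nitrogen sits on C3 beside the phenoxy group. N2-C3 forms and O4-C6 breaks. C6-C8 and C9-O4 rise to double bonds, C8-C3 drops to a single bond, and N2-C9 drops from a triple to a double bond. The reacting atoms form a ring of six atoms at the transition state.

The forecaster pictured a cyclic shift in which no charges are separated, and it reasoned that the barrier should therefore stay low. The forecaster argued that C3, as the end of an enol ether, would lend the saddle point a polarised character that should lower it further. It thought that the cyano group on O4 should weaken the breaking bond. For the reaction energy, the forecaster reasoned that the isocyanate array would be the more stable arrangement by a wide margin. It expected the lost conjugation between the phenoxy oxygen and the alkene to cost something in return.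

A convention is needed here: barriers are counted from the reactant at its lowest located minimum; unless something else is named they are given in electronic energy, in the gas phase, at ωB97M-V/def2-TZVP//B3LYP-D3(BJ)/def2-SVP. For this saddle point the calculation gives a barrier in electronic energy above the reactant at its lowest located minimum at ωB97M-V/def2-TZVP//B3LYP-D3(BJ)/def2-SVP in the gas phase that comes to 14.2 kcal/mol. On the height of the step, the blind forecast of 20.0 kcal/mol for the barrier in electronic energy above the reactant at its lowest located minimum at ωB97M-V/def2-TZVP//B3LYP-D3(BJ)/def2-SVP in the gas phase came out 5.8 kcal/mol too high. The two sides are separated by a -24.8 kcal/mol reaction energy in electronic energy between the separate, relaxed molecules of the two sides at ωB97M-V/def2-TZVP//B3LYP-D3(BJ)/def2-SVP in the gas phase. The blind forecast of -22.0 kcal/mol for the reaction energy in electronic energy between the separate, relaxed molecules of the two sides at ωB97M-V/def2-TZVP//B3LYP-D3(BJ)/def2-SVP in the gas phase came out 2.8 kcal/mol too high.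

The same saddle point can be quoted in other kinds of energy. Zero-point energy is the vibrational energy that a molecule keeps even in its lowest vibrational state. With it included one obtains a barrier in electronic energy with zero-point energy above the reactant at its lowest located minimum at ωB97M-V/def2-TZVP//B3LYP-D3(BJ)/def2-SVP in the gas phase that comes to 13.0 kcal/mol. Next comes a barrier in enthalpy above the reactant at its lowest located minimum at ωB97M-V/def2-TZVP//B3LYP-D3(BJ)/def2-SVP in the gas phase that comes to 12.7 kcal/mol. The harmonic treatment yields a barrier in free energy (harmonic, 1 atm) above the reactant at its lowest located minimum at ωB97M-V/def2-TZVP//B3LYP-D3(BJ)/def2-SVP in the gas phase that comes to 13.6 kcal/mol. Treating the low modes differently leads to a barrier in free energy (low modes after Grimme, 1 atm) above the reactant at its lowest located minimum at ωB97M-V/def2-TZVP//B3LYP-D3(BJ)/def2-SVP in the gas phase that comes to 13.4 kcal/mol. A change of standard state leaves a barrier in free energy (harmonic, 1 M) above the reactant at its lowest located minimum at ωB97M-V/def2-TZVP//B3LYP-D3(BJ)/def2-SVP in the gas phase that comes to 13.6 kcal/mol.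

Turning to the level of theory, keeping the structures of the saddle point and of the minima on both sides as B3LYP-D3(BJ)/def2-SVP gave them, the barrier in electronic energy above the reactant at its lowest located minimum in the gas phase is 10.2 kcal/mol at B3LYP-D3(BJ)/def2-SVP, 18.4 kcal/mol at M06-2X/6-31G(d), 13.6 kcal/mol at ωB97X-D/def2-TZVP and 14.2 kcal/mol at ωB97M-V/def2-TZVP. Against the geometry's own level, set against B3LYP-D3(BJ)/def2-SVP, M06-2X/6-31G(d)//B3LYP-D3(BJ)/def2-SVP raises the barrier, counted from the reactant at its lowest located minimum, by 8.2 kcal/mol, both in electronic energy in the gas phase. Likewise, set against B3LYP-D3(BJ)/def2-SVP, ωB97X-D/def2-TZVP//B3LYP-D3(BJ)/def2-SVP raises the barrier, counted from the reactant at its lowest located minimum, by 3.4 kcal/mol, both in electronic energy in the gas phase.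

The medium comes last. For toluene, going from the gas phase to the SMD (solvation model based on density) continuum model of toluene at B3LYP-D3(BJ)/def2-SVP, in electronic energy, lowers the barrier, counted from the reactant at its lowest located minimum, by 1.5 kcal/mol. For acetonitrile, going from the gas phase to the SMD (solvation model based on density) continuum model of acetonitrile at B3LYP-D3(BJ)/def2-SVP, in electronic energy, lowers the barrier, counted from the reactant at its lowest located minimum, by 3.1 kcal/mol.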